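Student: How high is the barrier when a saturated carbon-hydrogen bond adds across a heterodiene, and what does the saddle point look like?

Tutor: Let me take you through it the way a forecaster did who saw only the drawn structures. The forecaster thought at once of a group transfer through a ring, with a saturated carbon-hydrogen bond standing where an allylic one would stand in an ene reaction. Here are the molecules: partner A is `C[CH3:7]`, which bears H7 and C7, and partner B is `[CH2:4]=[C:6](C)[N:9]=[C:3]=N`, which bears C3, C4, C6 and N9. The whole change, with labels, is `C[CH3:7].C[C:6]([N:9]=[C:3]=N)=[CH2:4]>>[H]/N=[C:3](/[N:9]=[C:6](C)[CH3:4])[CH2:7]C`. Reading it off the drawing, C7-H7 breaks, C4-H7 forms and C7-C3 forms. The reacting atoms H7, C7, C3, N9, C6 and C4 make a ring of six atoms at the transition state.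

On the barrier, the forecaster reasoned that an unactivated alkyl carbon-hydrogen bond would have to be cleaved with no lone pair and no pi system beside the departing carbon. It reasoned that the carbon between the two nitrogens should be the site that attracts the alkyl carbon, and that the methyl group should help the methylene end to receive the hydrogen. The forecaster judged that neither effect would pay for the cleavage, so it expected a very costly climb from the complex.

On the look of the saddle point, the forecaster argued that an energy-releasing reaction which must nonetheless break a strong bond should have a balanced transition state. It pictured the hydrogen about midway between its two carbons. The new carbon-carbon bond was expected to be still long, since the forecaster thought that carbon-carbon bonding would trail the hydrogen shift.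

Now to the calculation, beginning with geometry. The optimised saddle point has C4-H7 at 1.32 Å at the transition state, and the forecast of 1.45 Å for C4-H7 is 0.13 Å longer than the calculated value and counts as a hit. The carbon-carbon contact in the same structure is C7-C3 at 2.32 Å. For this distance, the forecast of 2.20 Å for C7-C3 is 0.12 Å shorter than the calculated value and counts as a hit. The bond being given up appears as C7-H7 at 1.49 Å.

To ask how far each bond has come we need a convention: the charges are IAO charges and the bond orders are of Wiberg's kind, in the IAO basis, at B3LYP-D3(BJ)/def2-SVP. With that in hand, C4-H7 stands at 55% of its change in bond order at the transition state, while C7-C3 stands at 33% of its change in bond order. For the breaking bond, C7-H7 stands at 60% of its change in bond order. As an overall figure, the three forming and breaking bonds have made 49% of their change in bond order on average. Concerning the place of the saddle point along the path, the blind forecast that the transition state would be central holds: the transition state is central.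

Energies come last, and they too need a convention: unless something else is named, an energy here is an electronic energy at ωB97M-V/def2-TZVP on geometries from B3LYP-D3(BJ)/def2-SVP in the gas phase, and a barrier is counted from the complex of the two partners. The computed change from one end of the path to the other is a -21.3 kcal/mol reaction energy in electronic energy between the minima at the two ends of the path at ωB97M-V/def2-TZVP//B3LYP-D3(BJ)/def2-SVP in the gas phase. Your question about the height is answered by a 58.8 kcal/mol barrier in electronic energy above the complex of the two partners at ωB97M-V/def2-TZVP//B3LYP-D3(BJ)/def2-SVP in the gas phase. The blind forecast of 58.0 kcal/mol for the barrier in electronic energy above the complex of the two partners at ωB97M-V/def2-TZVP//B3LYP-D3(BJ)/def2-SVP in the gas phase lies 0.8 kcal/mol under the calculated value and counts as a hit.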